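The forecaster thought first of a ring closure in which one carbon-carbon bond forms and nothing breaks. The structures show that much directly. In the reactant `C=[C:8]=[N+:4]=[C:7](N)[CH-:3]C` the formally anionic carbon C3 bears a methyl group and is bonded to C7, which carries the amino group. C7 is bonded to N4, the formally cationic nitrogen, and N4 is bonded to C8, whose other neighbour is a terminal methylene carbon. C3, C7, N4 and C8 make up a chain of four atoms, so joining its two ends gives a four-membered ring. In the product `C=[C:8]1[N:4]=[C:7](N)[CH:3]1C` that ring is drawn without formal charges, with the methylene group outside it.

The forecaster reasoned that joining C3 to C8 would cancel both formal charges in one motion. It reasoned that this cancellation and the gain of a new single bond should push the closure strongly toward the product. Against that push, the forecaster expected a cost for making so small a ring and for bending the cumulated unit around N4 until C8 could reach C3. The amino group on C7 was thought to steady reactant and product alike, so that it would change the barrier hardly at all. The methyl group on C3 was expected to nudge the barrier down slightly. The forecaster argued that the two ends of the chain would start out close to each other. It concluded that the new bond should be only partly made at the top of the energy profile. From this the forecaster expected a low barrier, a forming bond still long at the saddle point, and an early transition state. The bending of the cumulated unit and the pyramidalization of the ring atoms would then come after the crest.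

The computed path begins with its shape: the path has a single stage. The reacting atoms form a ring of four at the saddle point, which is characterised by a single imaginary frequency of 531i cm-1. The question of distance comes next. The optimised saddle point has C3-C8 at 2.15 Å at the transition state, and the closed ring has C3-C8 at 1.54 Å at the product end of the path. On this distance, the blind forecast of 2.10 Å for C3-C8 at the transition state came out 0.05 Å too short, which counts as a hit.

How far the bonding has moved is a matter of bond orders, and a convention is needed for them: the bond orders are of Wiberg's kind, in the IAO basis and the charges are IAO charges, at B3LYP-D3(BJ)/def2-SVP. The new bond appears as C3-C8 with a bond order of 0.46 at the transition state. Around the ring, the calculation finds C7-C3 with a bond order of 1.30, N4-C8 with a bond order of 1.51 and C7-N4 with a bond order of 1.27. Expressed as progress, C3-C8 stands at 43% of its change in bond order. As to the place of the saddle point along the path, the blind forecast that the transition state would be early does not hold: the transition state is central.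

The two carbon atoms that join can also be followed by their charges. On the anionic end the analysis assigns a charge of -0.24 e on C3 at the reactant end of the path and a charge of -0.24 e on C3 at the transition state. On the other end it assigns a charge of 0.22 e on C8 at the reactant end of the path and a charge of 0.20 e on C8 at the transition state.

The energies remain, and they need their convention as well: unless something else is named, an energy here is an electronic energy at ωB97M-V/def2-TZVP on geometries from B3LYP-D3(BJ)/def2-SVP in the gas phase, and a barrier is counted from the minimum at the reactant end of the path. Ring closure comes with a reaction energy of -12.6 kcal/mol in electronic energy between the minima at the two ends of the path at ωB97M-V/def2-TZVP//B3LYP-D3(BJ)/def2-SVP in the gas phase. Reaching the saddle point requires a barrier of 27.2 kcal/mol in electronic energy above the minimum at the reactant end of the path at ωB97M-V/def2-TZVP//B3LYP-D3(BJ)/def2-SVP in the gas phase. The blind forecast of 8.0 kcal/mol for the barrier in electronic energy above the minimum at the reactant end of the path at ωB97M-V/def2-TZVP//B3LYP-D3(BJ)/def2-SVP in the gas phase came out 19.2 kcal/mol too low.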